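`C=[CH:3]/[N:6]=[C:9](/C)[N:7](C)O`

The ring of four atoms in which the bonds change, C3, N6, C9 and N7, exists at the saddle point of this step: `C=[CH:3]/[N:6]=[C:9](/C)[N:7](C)O>>C=[CH:3][N:7](C)O.C[C:9]#[N:6]`. A carbon-nitrogen bond forms, two carbon-nitrogen bonds break and a carbon-nitrogen double bond becomes a triple bond: this step and the other members of its class, steps that start from one molecule, taken from a public data set and computed anew, share this pattern of bonds. For the class it counts which bonds change and which of them share an atom, nothing else in the molecule; no member has more than 9 non-hydrogen atoms.

The reactant is an open-chain amidine. Its carbon C9 is double-bonded to N6 and also bears a methyl group and N7. N7 carries a methyl group and a hydroxy group as its two other substituents. N6 bears a vinyl group, attached through C3, the carbon of that group that also holds one hydrogen; the far end of the vinyl group is a methylene end. As drawn, C3 and N7 stand on the same side of the C9-N6 double bond, with the methyl group of C9 on the opposite side. Along the chain, N6 and C9 lie between C3 and N7. In the step, N7-C3 forms, C3-N6 breaks, N7-C9 breaks and C9-N6 rises to a triple bond. One molecule gives two. The new bond places the vinyl group on N7, which now bears vinyl, methyl and hydroxy groups in a hydroxylamine; the triple bond belongs to acetonitrile, in which C9 keeps its methyl group and N6 bears no substituent.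

In this class one molecule passes through the saddle point; level, geometries and harmonic frequencies: B3LYP-D3(BJ)/def2-SVP, gas phase; both barriers count from the minimum at the reactant end of the path. The zero-point energy is the vibrational energy left at absolute zero; the saddle point's share less the starting point's is added to the electronic barrier. For this step the calculation gives 70.0 kcal/mol in electronic energy and 67.9 kcal/mol with zero-point energy: its correction is -2.1 kcal/mol. The class is counted over 36 steps: their median correction is -2.2 kcal/mol, and four in five of them fall between -2.9 kcal/mol and -1.9 kcal/mol; the step told here lies inside that range. Taking 2.2 kcal/mol off the electronic barrier of each of these steps gave the one with zero-point energy to within 0.7 kcal/mol in at least four cases in five: the margin to keep. Tried on this step: 70.0 kcal/mol with 2.2 kcal/mol taken off comes to 67.8 kcal/mol; the calculation gives 67.9 kcal/mol: 0.1 kcal/mol off, inside the margin.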